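`[CH3:7][N:2]([CH3:3])[C:4](/[CH:1]=[C:5](/c1ccc(O[C@H](c2ccccc2)C)cc1)C)=[O:6]`

The moving part is C4-N2, the bond from the carbonyl carbon to the dimethylamino nitrogen. I put the molecule down first: `[CH3:7][N:2]([CH3:3])[C:4](/[CH:1]=[C:5](/c1ccc(O[C@H](c2ccccc2)C)cc1)C)=[O:6]`. What happens here is a rotation around the bond from carbon to nitrogen in a tertiary amide. C3 and C7 are the methyl carbons on N2, and I follow both. At the start C3 stands on the side of O6, and at the end C7 does. Both geometries and energies stem from a neural network potential named OrbMol v2.

The forecaster had the kind of step, the drawing and a short note on the start, and no number. It took C4-N2 as a partial double bond, held by the nitrogen lone pair spilling into the carbonyl, and reasoned that turning the dimethylamino group broke that overlap. It judged the methyls equivalent in kind. It then reasoned that the gas phase offered no polar stabilisation of the dipolar amide, which pulled the barrier down. It also weighed the alkenyl group on C4, through which the aryl ring and its para alkoxy donor pushed electron density toward the carbonyl, leaving C4 less hungry for the nitrogen lone pair. It added that C7 crowded the hydrogen on C1 at the start, a clash that the turn relieved at the transition state. It therefore placed the barrier below that of a simple formamide and near that of an acetamide, with N2 pyramidal at the saddle point and C4-N2 stretched to a near single bond.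

Now I open the calculation. The zero is the first minimum, with gas-phase electronic energy. I find a saddle point 13.4 kcal/mol above the start. The path began from one initial conformer. The end lies at -0.1 kcal/mol against the start, which counts as level. The guess for the barrier, 15.0 kcal/mol, ended up 1.6 kcal/mol too high.

Then I follow the methyls through the turn. At the start the torsion angle O6-C4-N2-C3 is about 5°, at the saddle point 61°, at the end about 165°. The torsion O6-C4-N2-C7 moves from about -170° through -61° at the saddle to about 0°. At the transition state C3 and C7 straddle the carbonyl plane and lean toward O6. I keep reading along the path. C4-N2 goes from 1.37 Å through 1.45 Å in the transition state to 1.37 Å. The guess of 1.45 Å for the axis at the saddle point met the computed value. The total of the bond angles around N2 moves from 360° through about 330° in the transition structure to 359°. At the saddle point C4-O6 comes to 1.21 Å; it is 1.22 Å at the start and 1.22 Å at the end. C4-C1 reads 1.47 Å at the saddle, against 1.49 Å at the start and 1.49 Å at the end. The group joined through C1-C4 turns as well. At the transition state the twist about C1-C4 (zero when flat) comes to about 5°; it is about 40° at the start and about 35° at the end. OrbMol v2 was trained to match ωB97M-V/def2-TZVPD. I end on the route taken. Just one of the two paths over the top was followed.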